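Which groups sit at the reacting atoms? The step is drawn as `CC/[N:1]=[CH:3]/[O:9][C:2](C)=O>>CC[N:1]([CH:3]=[O:9])[C:2](C)=O`. N1 bears an ethyl group and a double bond to C3. C3 bears one hydrogen and O9. O9 links C3 to C2, the carbon of an acetyl group, which bears a methyl group and a carbonyl oxygen.

As drawn, from left to right, this step is a Mumm rearrangement.

Which bonds change between the labelled atoms? N1-C2 forms and O9-C2 breaks. C3-N1 drops to a single bond, and C3-O9 rises to a double bond.

What is new in the product? In `CC[N:1]([CH:3]=[O:9])[C:2](C)=O`, N1 bears the acetyl group through C2 and a formyl group through C3, with O9 now the carbonyl oxygen of that formyl group.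

The class here is one where one molecule passes through the saddle point; the barriers stand above the reactant at its lowest located minimum, and B3LYP-D3(BJ)/def2-SVP, gas phase, supplied energies, geometries and harmonic frequencies. Zero-point energy is what a molecule's vibrations keep at absolute zero; a barrier takes in its change from starting point to saddle point. On this step a correction of -0.9 kcal/mol links the electronic barrier, 23.5 kcal/mol, to the barrier with zero-point energy, 22.6 kcal/mol. The class is counted over 155 steps: their median correction is -0.8 kcal/mol, and four in five of them fall between -1.1 kcal/mol and -0.6 kcal/mol; the step told here lies inside that range. The rule to carry over: electronic barrier less 0.8 kcal/mol gives the barrier with zero-point energy, within 0.3 kcal/mol for at least four in five counted steps. For this step the median correction gives 22.7 kcal/mol, the computed barrier 22.6 kcal/mol: a gap of 0.1 kcal/mol, inside the margin.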